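`N#[N+][C:3]([C:2]#[N:7])=[CH:6][O-:1]`

A: The forecaster reasoned that this would be a fragmentation in which everything around C6 happens at once. Here is the starting zwitterion, `N#[N+][C:3]([C:2]#[N:7])=[CH:6][O-:1]`. C6 carries H6 and O1 and is joined to C3. C3 also holds the cyano group, C2 and N7, and the diazonium group.

B: And what do the drawn structures demand?

A: C6-H6 breaks, C3-C6 breaks, and N7-H6 forms. C6 and O1 depart as `[O+:1]#[C-:6]`, and what remains is `N#[N+][C:3]#[C:2][NH-:7]`. The reacting atoms H6, C6, C3, C2 and N7 make a ring of five.

B: How did the forecaster get from there to a barrier?

A: The forecaster argued that the five-membered arrangement should be easy enough to reach. It reasoned that the hydrogen would have to leave a carbon that is giving up its carbon partner in the same step. The forecaster thought that negative charge would have to travel from O1 through C6 and C3 out to N7. To the forecaster the diazonium group should help C3 take up the electrons left by the carbon-carbon cleavage. Even with that help it expected a costly climb.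

B: And the geometry at the top?

A: The forecaster expected C3-C6 to be strongly stretched there. It expected H6 to stand within bonding reach of N7. The forecaster judged that heavy-atom separation would be advanced while the hydrogen transfer would be partly done, so it expected a central transition state.

B: Now the calculation. Where do the three bonds stand at the saddle point?

A: The calculation gives N7-H6 at 1.36 Å and C6-H6 at 1.39 Å and C3-C6 at 2.25 Å at the transition state. For reference, the path starts with C6-H6 at 1.12 Å at the reactant end of the path and C3-C6 at 1.48 Å.

B: Lengths are one gauge. What about bond orders?

A: A convention is needed here: by bond order is meant the Wiberg bond order in the IAO basis, by charge the IAO charge, at B3LYP-D3(BJ)/def2-SVP. The calculation then finds that N7-H6 has made 41% of its change in bond order at the transition state, and that C6-H6 has made 46% of its change in bond order.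

B: And the carbon-carbon bond?

A: For that bond, C3-C6 has made 71% of its change in bond order. Over all three, on average the three forming and breaking bonds stand at 53% of their change in bond order.

B: Which atoms move in the imaginary mode?

A: The saddle point has a single imaginary frequency of 1349i cm-1. Within that motion, of the stretching of the three forming and breaking bonds in the imaginary mode, N7-H6 makes up 50%, and of the stretching of the three forming and breaking bonds in the imaginary mode, C3-C6 makes up 1%.

B: Does the hydrogen leave one atom as it arrives at the other?

A: The calculation finds that along the path C6-H6 and N7-H6 change together, and the path has a single stage.

B: Does the charge show up on N7 and C3?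

A: At the start the calculation has N7 with a charge of -0.21 e at the reactant end of the path and C3 with a charge of -0.15 e. At the top it has N7 with a charge of -0.35 e at the transition state and C3 with a charge of -0.28 e.

B: Then the energy. What is the convention?

A: It is this: unless something else is named, an energy here is an electronic energy at ωB97M-V/def2-TZVP on geometries from B3LYP-D3(BJ)/def2-SVP in the gas phase, and a barrier is counted from the minimum at the reactant end of the path. The calculation gives a barrier of 66.9 kcal/mol in electronic energy above the minimum at the reactant end of the path at ωB97M-V/def2-TZVP//B3LYP-D3(BJ)/def2-SVP in the gas phase.

B: And across the whole step?

A: The calculation gives a reaction energy of 30.4 kcal/mol in electronic energy between the minima at the two ends of the path at ωB97M-V/def2-TZVP//B3LYP-D3(BJ)/def2-SVP in the gas phase.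

B: Go through the guesses one by one. The height?

A: On the height, the blind forecast of 48.0 kcal/mol for the barrier in electronic energy above the minimum at the reactant end of the path at ωB97M-V/def2-TZVP//B3LYP-D3(BJ)/def2-SVP in the gas phase came out 18.9 kcal/mol too low.

B: The new bond to hydrogen?

A: There, the blind forecast of 1.35 Å for N7-H6 at the transition state came out 0.01 Å too short, which counts as a hit.

B: The carbon-carbon distance?

A: For that one, the forecast of 2.10 Å for C3-C6 came out 0.15 Å too short, which counts as a hit.

B: And the place of the saddle point along the path?

A: On that, the blind forecast that the transition state would be central holds: the transition state is central.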